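The reaction `C[n:8]1[n:5][n:2][c:6](-c2ccccc2-c2ccc(F)cc2)[n:7]1>>C[N-:8][N+:7]#[C:6]c1ccccc1-c1ccc(F)cc1.[N:5]#[N:2]` asks which bonds are made and which are broken: C6-N2 and N8-N5 break, and no bond forms.

As drawn, from left to right, this step is a loss of dinitrogen from a 2-substituted tetrazole to a nitrile imine.

What does the reactant look like? The molecule `C[n:8]1[n:5][n:2][c:6](-c2ccccc2-c2ccc(F)cc2)[n:7]1` holds a five-membered ring of one carbon and four nitrogens, and the ring reads N8, N5, N2, C6, N7 in turn. It carries no formal charge.

What sits at the reacting atoms? A methyl group stands on N8, and N5, N2 and N7 carry no substituent. C6 carries a benzene ring. The carbon of that benzene ring next to the point of attachment bears a para-fluorophenyl group.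

What leaves the ring? N5 and N2 are neighbours in the ring, and they depart as one molecule, `[N:5]#[N:2]`. In that product, N5-N2 is drawn as a triple bond, and neither atom has a formal charge.

What remains of the other three ring atoms? They form the open chain of `C[N-:8][N+:7]#[C:6]c1ccccc1-c1ccc(F)cc1`, with the atoms in the order N8, N7, C6. N8 bears a formal negative charge and N7 a formal positive charge. C6-N7 is drawn as a triple bond on this side of the reaction.

As its zero a barrier has the reactant at its lowest located minimum; no structure was relaxed in a solvent model: each such model acts on the gas-phase geometries as they are; the level is B3LYP-D3(BJ)/def2-SVP throughout, and the kind of energy is electronic.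

This step's barrier stands at 41.9 kcal/mol in the gas phase and at 45.5 kcal/mol in a conductor-like polarizable continuum model of acetonitrile: a change of +3.6 kcal/mol.

Among the steps counted for the class, 274 in all, eight of ten shifts lie from +1.0 kcal/mol to +3.6 kcal/mol, around a median of +3.0 kcal/mol; this step is one of the counted; it lies at the upper edge of that span.

Turning to a further step of this class, the barrier in the gas phase plus 3.0 kcal/mol serves as the estimate of the one in the conductor-like model of acetonitrile; that estimate has a margin of 2.0 kcal/mol (so far does the span reach from its median); that margin is on the change of medium alone; at 2.0 kcal/mol the margin is over half of the median's 3.0 kcal/mol: the rule says which way the barrier shifts rather than how far.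

Taking this step as the case, 41.9 kcal/mol plus 3.0 kcal/mol is 44.9 kcal/mol; in the conductor-like model of acetonitrile the calculation finds 45.5 kcal/mol; the gap, 0.6 kcal/mol, lies inside the margin; with nothing added the gap would be 3.6 kcal/mol.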